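In `COC(=O)[C@@:2]12C[C@@H](c3cccs3)[C@@H:5]([CH:4]=[CH:3]1)[O:7][C:9]2=O>>COC(=O)[C:2]1=[CH:3][CH:4]=[CH:5][C@H](c2cccs2)C1.O=[C:9]=[O:7]`, the bonds that have to break are C2-C9 and C5-O7. As drawn, from left to right, this step is a retro-Diels-Alder loss of carbon dioxide from the bicyclic adduct of a 2-pyrone and an alkene. The left side holds one molecule, a bicycle with C2 and C5 as its bridgehead carbons. Three bridges of two atoms each span these bridgeheads. The first is the alkene pair C3 and C4, each of which carries one hydrogen. The second is a lactone unit, in which the carbonyl carbon C9 is bonded to C2 and the ester oxygen O7 is bonded to C5. The third is a saturated unit, made of a methylene carbon on C2 and a methine carbon on C5 that carries a thienyl group. Beyond its three ring bonds to C3, C9 and the methylene carbon, C2 carries a methyl ester group. Beyond its bonds to C4, O7 and the methine carbon, C5 carries one hydrogen. The right side holds two molecules, and every bond that is new there links atoms already bonded on the left. One molecule is carbon dioxide, made up of C9, its carbonyl oxygen and O7; in it, O7-C9 rises to a double bond. The other molecule is a cyclohexadiene, a six-membered carbocycle. In this ring, C2-C3 rises to a double bond, C4-C5 rises to a double bond, and C3-C4 drops to a single bond. The methyl ester group stands on the diene carbon C2, and the thienyl-bearing carbon is bonded to the diene carbon C5. The geometries come from B3LYP-D3(BJ)/def2-SVP and stay the same at both levels; the comparison is of electronic energies in the gas phase; by reaction energy is meant the difference between the separate, relaxed molecules of the two sides. This step's reaction energy reads -8.1 kcal/mol at B3LYP-D3(BJ)/def2-SVP and -15.1 kcal/mol at B3LYP-D3(BJ)/def2-TZVP; the shift is -7.0 kcal/mol. Among the 384 steps counted for this class, the same change of level shifts the reaction energy by -6.7 kcal/mol in the median, by -7.5 kcal/mol to -6.2 kcal/mol in eight of ten; this step, one of those counted, lies inside that span. For a further step in this class, the class's rule gives that step's reaction energy at B3LYP-D3(BJ)/def2-TZVP as the one at B3LYP-D3(BJ)/def2-SVP less 6.7 kcal/mol, give or take 0.8 kcal/mol, that span's farthest reach from its median; what the margin covers is the shift's spread among the counted steps, not the error of either level. Worked on this step, -8.1 kcal/mol less 6.7 kcal/mol makes -14.8 kcal/mol, against -15.1 kcal/mol at B3LYP-D3(BJ)/def2-TZVP, a gap of 0.3 kcal/mol, inside the margin. With the geometries unchanged, a better level, ωB97M-V/def2-TZVP, gives this step a reaction energy of -5.6 kcal/mol.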